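Notes on this step. What the forecaster could see: the two structures, the product, the bonds that change, the level and the medium. What it could not see: any number from the calculation. So start where it started, with the drawing: `N#CC/[CH:3]=[S+:1]/[O-:9].COC(=O)[C:2]#[C:6]C(F)(F)F>>COC(=O)[C:2]1=[C:6](C(F)(F)F)[O:9][S:1][C@@H:3]1CC#N`.

As drawn, from left to right, this step is a 1,3-dipolar cycloaddition of a sulfine (a thiocarbonyl oxide) to an alkyne.

Partner A is `N#CC/[CH:3]=[S+:1]/[O-:9]`, which bears S1, C3 and O9, and partner B is `COC(=O)[C:2]#[C:6]C(F)(F)F`, which bears C2 and C6.

Reading the drawing, C3 carries the cyanomethyl group and a double bond to S1. S1 bears the formal positive charge, and O9 on sulfur bears the formal negative one. In partner B the ester group sits on C2 and the trifluoromethyl group on C6, with a triple bond between them. The product is a five-membered ring of C2, C6, O9, S1 and C3. Two bonds form, C3-C2 and O9-C6. C3-S1 drops to a single bond, and C2-C6 drops to a double bond.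

The forecaster reasoned that the ester and the trifluoromethyl group would pull the empty orbital of the alkyne low. It expected the sulfine to act mainly as the electron donor. The forecaster judged O9 to be the softest and most nucleophilic end of the dipole. It assumed that the cyanomethyl group would deactivate C3 somewhat. C6 should take the first nucleophilic contact, since electron density arriving there would be relayed into the ester. O9-C6 should therefore be the well-advanced bond at the transition state. C3-C2 should lag behind it. The forecaster reasoned that O9-C6 would be the shorter contact, because oxygen-carbon single bonds are short. It expected C3-C2 to be noticeably longer.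

For the barrier, a polarized dipole meeting a doubly activated alkyne should keep the climb down. The forecaster thought the barrier would stay under that of a plain alkyne. It expected the barrier to exceed that of an activated alkene, since the linear alkyne would have to bend. The forecaster pictured one bond advanced, one lagging and the alkyne only partly bent. It concluded that the transition state would be central.

Now the calculation. It locates a saddle point with a single imaginary frequency of 356i cm-1. O9-C6 makes up 55% of the stretching of the two forming bonds in the imaginary mode, and C3-C2 makes up 45% of the stretching of the two forming bonds in the imaginary mode.

Start with the contact between the oxygen and the alkyne: the optimised structure has O9-C6 measuring 1.96 Å at the transition state. The forecast of 2.02 Å for O9-C6 was 0.06 Å too long, which counts as a hit.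

The contact between the two carbons shows C3-C2 measuring 2.39 Å. The forecast of 2.35 Å for C3-C2 was 0.04 Å too short, which counts as a hit. For scale, the closed ring has C3-C2 measuring 1.52 Å at the product end of the path and O9-C6 measuring 1.34 Å.

On to the energy. Barriers are counted from the complex of the two partners; unless something else is named they are given in electronic energy, in the gas phase, at PBE0-D3(BJ)/def2-TZVP//B3LYP-D3(BJ)/def2-SVP.

What does it cost each partner to take up its saddle-point shape? Partner A asks for 10.2 kcal/mol of electronic energy to distort partner A into its transition-state shape at B3LYP-D3(BJ)/def2-SVP in the gas phase. The electronic distortion energy of partner A at B3LYP-D3(BJ)/def2-SVP in the gas phase, 10.2 kcal/mol, and that of partner B, 10.8 kcal/mol, are about the same. Against that distortion stands an electronic interaction energy of -18.9 kcal/mol between the two distorted partners at the transition state at B3LYP-D3(BJ)/def2-SVP in the gas phase.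

One height to note down is a barrier in electronic energy above the separated molecules at B3LYP-D3(BJ)/def2-SVP in the gas phase that comes to 2.2 kcal/mol. The other height on my page is a barrier in electronic energy above the complex of the two partners at PBE0-D3(BJ)/def2-TZVP//B3LYP-D3(BJ)/def2-SVP in the gas phase that comes to 17.0 kcal/mol. The blind forecast of 13.0 kcal/mol for the barrier in electronic energy above the complex of the two partners at PBE0-D3(BJ)/def2-TZVP//B3LYP-D3(BJ)/def2-SVP in the gas phase was 4.0 kcal/mol too low.

Taken end to end, the path carries a -57.6 kcal/mol reaction energy in electronic energy between the minima at the two ends of the path at PBE0-D3(BJ)/def2-TZVP//B3LYP-D3(BJ)/def2-SVP in the gas phase.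

Then the frontier orbitals of the two partners. One pairing uses the HOMO of partner A at -7.3 eV at B3LYP-D3(BJ)/def2-SVP and the LUMO of partner B at -2.1 eV at B3LYP-D3(BJ)/def2-SVP. The other pairing uses the HOMO of partner B at -8.4 eV at B3LYP-D3(BJ)/def2-SVP and the LUMO of partner A at -2.6 eV at B3LYP-D3(BJ)/def2-SVP. The gap from the HOMO of partner A to the LUMO of partner B at B3LYP-D3(BJ)/def2-SVP, 5.2 eV, is smaller than the gap from the HOMO of partner B to the LUMO of partner A at B3LYP-D3(BJ)/def2-SVP, 5.8 eV.

Last, the state of the bonds and the charge at the saddle point. Bond orders are Wiberg bond orders in the IAO basis and charges are IAO charges, at B3LYP-D3(BJ)/def2-SVP. Partner A has given up 0.10 e of charge at the transition state, and partner B has taken up 0.10 e of charge at the transition state.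

The two new contacts show C3-C2 with a bond order of 0.25 at the transition state and O9-C6 with a bond order of 0.37. The bonds of the old framework show C3-S1 with a bond order of 1.42, C2-C6 with a bond order of 2.37 and S1-O9 with a bond order of 1.13.

In terms of progress, C3-C2 stands at 25% of its change in bond order, and O9-C6 stands at 32% of its change in bond order. On average the two forming bonds stand at 29% of their change in bond order.

The blind forecast that the transition state would be central does not hold: the transition state is early.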